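`Fc1cccc([CH2:8][OH:7])c1.C/[CH:1]=[N:4]/C>>Fc1cccc([CH:8]=[O:7])c1.C[CH2:1][NH:4]C`

`FC(F)[CH2:8][OH:7].C/[CH:1]=[N:4]/C>>FC(F)[CH:8]=[O:7].C[CH2:1][NH:4]C`

The two reactions shown share their class: either one, taken from left to right as drawn, is an uncatalysed transfer of two hydrogens from an alcohol to an imine.

One group separates the two structures: C8 carries a 3-fluorophenyl ring in the 3-fluorophenyl member and a difluoromethyl group in the difluoromethyl member. The left-hand side of each member holds two molecules: an alcohol, in which O7 carries H7 and C8 carries H8, and the imine, whose C1 and N4 each bear a methyl group. The right-hand side of each member holds an aldehyde, built on C8 and O7, and an amine, in which N4 carries the former H7 and C1 carries the former H8. For both members, H8-C1 is a new bond and H7-N4 is a new bond. H8-C8 is lost and O7-H7 is lost. C8-O7 rises to a double bond, and C1-N4 drops to a single bond. The changed group stands on C8 on both sides of the reaction, bonded directly to an atom whose bonds change. The two fluorines of the difluoromethyl group sit on the carbon next to C8. The fluorine of the 3-fluorophenyl ring sits on a ring carbon meta to the ring carbon bonded to C8.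

The four numbers rest on the structures optimised at B3LYP-D3(BJ)/def2-SVP, on which the harmonic frequencies are computed at the same level; either member's reaction energy is a difference between the separate, relaxed molecules of the two sides: right-hand side less left-hand side; neither the level nor the medium changes: each number is a reaction energy at B3LYP-D3(BJ)/def2-SVP in the gas phase; reaction energies are ranked with their signs, the more negative being the lower, and not ranked at 1.0 kcal/mol or less apart; a molecule's zero-point-corrected energy takes in, beside the electronic energy, the energy that its harmonic vibrations keep at absolute zero.

In electronic energy, -8.1 kcal/mol is computed as the reaction energy of the 3-fluorophenyl member, 4.0 kcal/mol as that of the difluoromethyl member: a difference of 12.1 kcal/mol, and the 3-fluorophenyl member lies lower.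

The reaction energies in the zero-point-corrected energy are -7.4 kcal/mol (the 3-fluorophenyl member) and 4.1 kcal/mol (the difluoromethyl member): the 3-fluorophenyl member is lower in reaction energy by 11.5 kcal/mol.

Run the difluoromethyl member's reaction forwards and the 3-fluorophenyl member's backwards, on paper: the energy of that exchange is the difluoromethyl member's reaction energy less the 3-fluorophenyl member's.

The step from electronic energy to the zero-point-corrected energy changes the reaction energy of the 3-fluorophenyl member by +0.7 kcal/mol and that of the difluoromethyl member by +0.1 kcal/mol: the difference goes from +12.1 kcal/mol to +11.5 kcal/mol, a change of 0.6 kcal/mol.

From 123 reactions of this class 133 pairs were formed and counted: the median sizes are 0.3 kcal/mol for the shift of a reaction energy and 0.2 kcal/mol for the change of a difference; in eight pairs out of ten the change stays at 0.3 kcal/mol or less; 91 pairs can be ranked in electronic energy, and in the zero-point-corrected energy the ranking is unchanged in 90, reversed in none and lost, as too close, in 1; this pair is part of that count.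

On a further pair from this class, the difference in electronic energy is kept as the estimate in the zero-point-corrected energy, with 0.3 kcal/mol either way covering eight cases out of ten; the lower member stays the lower in 90 of 91 pairs that can be ranked; the 0.2 kcal/mol of a difference compares with 0.3 kcal/mol for a reaction energy on its own: larger, though not double; whether the harmonic treatment is right in itself, these counts do not say.

Held against that rule, this pair's difference changes by 0.6 kcal/mol, outside the rule's 0.3 kcal/mol; the 3-fluorophenyl member stays the lower member, in electronic energy and in the zero-point-corrected energy.

How often such an estimate holds was counted on some computed cases of the class; for further cases it may hold less often.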